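`[CH4:3].[NH2+]=[C-:5]/[N:4]=[N:1]/C(=O)O`

The forecaster thought first of a carbon-hydrogen bond of methane being added across the two ends of a charge-separated chain. As drawn, that chain carries a formal negative charge on C5 and a formal positive charge on the terminal nitrogen attached to it; C5 is joined to N4, N4 is double-bonded to N1, and N1 bears the carboxylic acid group. To fix the names, partner A is `[NH2+]=[C-:5]/[N:4]=[N:1]/C(=O)O`, which bears N1, N4 and C5, and partner B is `[CH4:3]`, which bears C3 and H3. The whole reaction is `[CH4:3].[NH2+]=[C-:5]/[N:4]=[N:1]/C(=O)O>>N/[C:5](=[N:4]/[NH:1]C(=O)O)[CH3:3]`. Reading the two sides against each other, C3-C5 forms, N1-H3 forms, and C3-H3 breaks, and the formal charges are gone in the product `[CH3:3]/[C:5](N)=[N:4]\[NH:1]C(=O)O`. The reacting atoms C3, H3, N1, N4 and C5 close a ring of five atoms at the transition state.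

From the structures the forecaster reasoned that C5 should behave as a nucleophilic centre steadied by its amino neighbour, and that N1 should be the end that takes up the hydrogen. The forecaster judged methane to be the poorest partner one could choose, and it reasoned that its carbon-hydrogen bond would be strong, unpolarized and without any directing group. The forecaster argued that the reacting carbon would be damped in its reactivity by the neighbouring amino nitrogen and the azo unit, and that the acid group on N1 should take basicity away from the nitrogen that receives H3. The barrier was expected to stay high in spite of the driving force that the forecaster assumed for the exchange of a charge-separated system for a neutral one. On geometry, the forecaster pictured the methyl carbon already drawn toward C5 while the methane bond would be only partly stretched. As to position, the forecaster held that an energy-releasing step should keep the saddle point from lying late, and that the cost of stretching the methane bond would pull it back toward the middle of the path.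

Turning to the calculation, the path runs in one stage. The saddle point found has lengths of 2.19 Å for C3-C5 and 1.35 Å for N1-H3 and 1.34 Å for C3-H3 at the transition state. For reference, the calculation gives a C3-H3 distance of 1.10 Å at the reactant end of the path, and the new bonds settle at a C3-C5 distance of 1.51 Å at the product end of the path and an N1-H3 distance of 1.02 Å. How far each bond has changed needs a convention: charges are IAO charges and bond orders are Wiberg bond orders in the IAO basis, at B3LYP-D3(BJ)/def2-SVP. On that footing, C3-C5 has covered 34% of the way to its product bond order at the transition state, while N1-H3 has covered 46% of the way to its product bond order and C3-H3 has covered 49% of the way to its product bond order. For the hydrogen in flight, C3-H3 and N1-H3 are about equally far along at the transition state. Over the whole set, on average the three forming and breaking bonds stand at 43% of their change in bond order at the transition state, and the calculation gives a synchronicity of 0.89 at the transition state. The question of charge flow between the two molecules is answered by a net charge of -0.01 e on partner A at the transition state and a net charge of 0.01 e on partner B at the transition state. The frontier orbitals give the matching view of the pair: the gap from the HOMO of partner A to the LUMO of partner B at B3LYP-D3(BJ)/def2-SVP, 8.5 eV, is smaller than the gap from the HOMO of partner B to the LUMO of partner A at B3LYP-D3(BJ)/def2-SVP, 9.5 eV.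

The energies also need a convention: unless something else is named, an energy here is an electronic energy at ωB97M-V/def2-TZVP on geometries from B3LYP-D3(BJ)/def2-SVP in the gas phase, and a barrier is counted from the complex of the two partners. According to the calculation, the same saddle point gives a barrier in electronic energy above the complex of the two partners in the gas phase of 33.4 kcal/mol at B3LYP-D3(BJ)/def2-SVP, 37.1 kcal/mol at M06-2X/def2-TZVP and 34.8 kcal/mol at ωB97M-V/def2-TZVP. For the step as a whole the calculation gives a reaction energy of -50.4 kcal/mol in electronic energy between the minima at the two ends of the path at ωB97M-V/def2-TZVP//B3LYP-D3(BJ)/def2-SVP in the gas phase.

The guesses can now be taken one at a time. On the height of the climb, the blind forecast of 36.0 kcal/mol for the barrier in electronic energy above the complex of the two partners at ωB97M-V/def2-TZVP//B3LYP-D3(BJ)/def2-SVP in the gas phase came out 1.2 kcal/mol too high, which counts as a hit. On the approach of the methyl carbon, the blind forecast of 2.30 Å for C3-C5 at the transition state came out 0.11 Å too long, which counts as a hit. On the methane bond, the forecast of 1.35 Å for C3-H3 came out 0.01 Å too long, which counts as a hit. On the place of the saddle point along the path, the blind forecast that the transition state would be central holds: the transition state is central.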